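In `C[Si](C)(C)C[C@@H:7]1[C:6](=O)[CH:3]=[C:5]1Cl>>C[Si](C)(C)C/[CH:7]=[C:5](/Cl)[CH:3]=[C:6]=O` one bond has to be broken and none made between atoms that are still apart: C6-C7 breaks, and the ring opens there. The reactant is a four-membered carbon ring, a ketone with one double bond in the ring. The ring atoms are the carbonyl carbon C6, then C3, which carries one hydrogen, then C5, which carries a chlorine, and C7, the saturated ring carbon, which closes the ring back to C6. C3 and C5 share the ring double bond. On C7 sit one hydrogen and a trimethylsilylmethyl group, whose methylene stands between C7 and the silicon, and C7 is the one stereogenic centre of the reactant. C3-C5 drops to a single bond, while C5-C7 and C6-C3 each rise to a double bond. The product is an open chain with a ketene end: C6 now bears double bonds to C3 and to oxygen, and C7, with its hydrogen and its silylmethyl group, is an alkene carbon joined to the chlorine-bearing C5 by the new double bond.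

This reaction's class has a card (the numbers of one class's reactions, counted together), which rests on 33 reactions of our own computing; each is, as drawn, an electrocyclic ring opening of a cyclobutenone to a vinylketene; without exception they start from a cyclobutenone with one group or two groups at position 4 and a substituted alkyl group at position 2, 3 or 4; where a reaction has more than one path, the card counts the one that forms the new stereogenic double bond in the (E) form. A barrier counts from the minimum at the reactant end of the path; all energies are electronic, at ωB97M-V/def2-TZVP//B3LYP-D3(BJ)/def2-SVP in the gas phase. The card's median barrier is 28.2 kcal/mol, and eight of ten of its barriers lie between 26.1 kcal/mol and 30.9 kcal/mol. Estimating each member by the median of all the others gives a mean absolute error of 1.8 kcal/mol, and 67% of the members come out within two kcal/mol. The estimate for this reaction is 28.2 kcal/mol: the median of the members beside it. The calculation on this reaction itself puts the barrier at 29.3 kcal/mol. The range of eight in ten of the card's barriers has this one inside it. The estimate came out 1.1 kcal/mol too low, a miss smaller than the card's mean error of 1.8 kcal/mol. At the saddle point, C6-C7: between 2.08 Å and 2.17 Å in eight of ten of the card's reactions, 2.13 Å by the card's estimate, 2.13 Å in the calculation.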